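`C[C@@H:2]1[CH:7]=[C:9](c2ncco2)[CH2:6][N:8]=[N:1]1`

C2-N1 and C6-N8 are the two bonds that break in `C[C@@H:2]1[CH:7]=[C:9](c2ncco2)[CH2:6][N:8]=[N:1]1>>C/[CH:2]=[CH:7]\[C:9](c1ncco1)=[CH2:6].[N:8]#[N:1]`, and with them the ring opens and N1 and N8 leave as dinitrogen. The reactant is a six-membered ring of four carbon atoms and two nitrogen atoms, joined in the order C2, C7, C9, C6, N8, N1 and back to C2. Its two double bonds lie between C7 and C9 and between N8 and N1. C2 is a stereogenic ring carbon that bears a methyl group and one hydrogen. C6 is a methylene group bonded to N8. C7 bears one hydrogen, and C9 carries an oxazole ring, attached through the carbon that lies between the oxygen and the nitrogen of that ring. In the dinitrogen molecule, N8-N1 rises to a triple bond. The four carbons C2, C7, C9 and C6 end up as an open-chain diene: C2-C7 rises to a double bond, C9-C6 rises to a double bond, and C7-C9 drops to a single bond. The new double bond at C2 is drawn with the methyl group and C9 on the same side, and C6 is now a terminal methylene end.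

48 reactions that we have computed ourselves make up a card (a summary in numbers, counted over reactions of one class) of this reaction's class: each is, as drawn, a retro-Diels-Alder loss of dinitrogen from a 3,6-dihydropyridazine to a diene; these reactions all start from a 3,6-dihydropyridazine with groups beside nitrogen and on the double bond; of each the card counts the path that forms the new stereogenic double bond in the (Z) form. Measured from the minimum at the reactant end of the path, every barrier here is an electronic energy at ωB97M-V/def2-TZVP//B3LYP-D3(BJ)/def2-SVP in the gas phase. The card's median barrier is 14.0 kcal/mol, and eight of ten of its barriers lie between 11.0 kcal/mol and 16.7 kcal/mol. The card's test on itself: each member is left out in turn and given the median of the others; the mean absolute error is 2.1 kcal/mol, and 40% of the estimates lie within two kcal/mol. Estimated from the other members alone, this reaction's barrier is 14.0 kcal/mol. Computed, this reaction's barrier comes to 15.8 kcal/mol. This reaction's barrier falls inside the span of eight of ten of the card's barriers. By 1.8 kcal/mol the estimate is too low: a miss about as large as the card's mean error, 2.1 kcal/mol. The card tells the two breaking bonds by their length: in each of its reactions the shorter one and the longer one; at the saddle point, the card has the shorter breaking bond (C6-N8 here) between 1.71 Å and 1.84 Å in eight of ten reactions and estimates 1.80 Å; calculated: 1.79 Å; the card has the longer breaking bond (C2-N1 here) between 1.85 Å and 1.97 Å in eight of ten reactions and estimates 1.88 Å; calculated: 1.92 Å.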